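The question is how high the barrier of the step `C1[C@@H](Cc2c([c:1](c(C)cc2)[O-:5])O1)c1ccc(OC)cc1.[CH3:4][Cl:7]>>[O:5]([CH3:4])[c:1]1c2c(ccc1C)C[C@@H](c1ccc(cc1)OC)CO2.[Cl-:7]` is, and how long O5-C4 and C4-Cl7 are at its transition state. The forecaster saw the structures, the bonds that change, the level and the medium, and it saw no number of the calculation.

The drawn structures give the following. In the substrate, O5 bears the negative charge and sits on the aromatic carbon C1. The two ring neighbours of C1 carry a methyl group and the oxygen of a fused six-membered ring. In the chloromethane, the methyl carbon C4 is bonded to Cl7. In the products, O5 is bonded to C4, and Cl7 stands alone as chloride. O5-C4 forms and C4-Cl7 breaks. What happens here is an SN2 attack on an alkyl halide by an aryloxide.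

The forecaster pictured O5 attacking C4 from the back in one step, with O5, C4 and Cl7 close to collinear. It reasoned that the methyl carbon and the flanking groups would cost only a little. The forecaster argued that charge spread into the ring would make O5 a much weaker nucleophile. It reasoned that chloride would leave unaided and that the bound partners would have collected their electrostatic gain beforehand. It concluded that the step would be only moderately exothermic and that the weak nucleophile would be the main issue for the barrier. The forecaster inferred a transition state somewhat early with central character. It expected C4-Cl7 to be stretched beyond its length in the reactant and O5-C4 to stay well above its length in the product.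

Behind the energies and coordinates stands OrbMol v2 (a neural network potential). Barriers start from the partners' complex, in gas-phase free energy (low modes after Grimme, at 298 K and 1 atm), except where stated. The calculation returns a barrier of 14.1 kcal/mol. The blind forecast of 20.0 kcal/mol for the barrier was 5.9 kcal/mol too high. The barrier rests on one starting conformer.

Next comes the structure of the saddle point. GFN2-xTB gave both the charges and the Wiberg bond orders. The bonds at the reacting centre show O5-C4 with a bond order of 0.36 at the transition state, C4-Cl7 with a bond order of 0.49 and C1-O5 with a bond order of 1.28. The substrate has given up charge at the transition state, and the chloromethane has taken up charge at the transition state.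

The breaking bond comes with a C4-Cl7 distance of 1.81 Å at the reactant end of the path and a C4-Cl7 distance of 2.23 Å in the transition state. The guess of 2.14 Å for C4-Cl7 came out 0.09 Å too short. The forming bond shows an O5-C4 distance of 2.05 Å at the saddle point and an O5-C4 distance of 1.44 Å at the path's product end. The blind forecast of 1.97 Å for O5-C4 at the saddle point lay 0.08 Å too short. The potential approximates ωB97M-V in def2-TZVPD.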